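`COC(=O)[C:4](C#N)=[N+:9]=[N-:2].C[CH:7]=[S:5]`

The ring in which the bonds change has five atoms: C4, N9, N2, C7 and S5. The reaction as drawn is `COC(=O)[C:4](C#N)=[N+:9]=[N-:2].C[CH:7]=[S:5]>>COC(=O)[C@:4]1(C#N)[N:9]=[N:2][C@@H:7](C)[S:5]1`. C4 carries the ester group and the cyano group and is bonded to N9, and N2 is the terminal nitrogen of the diazo unit. C7 carries a methyl group and a hydrogen and is double-bonded to S5. Two bonds form, C4-S5 and N2-C7. In the same step C4-N9 drops to a single bond and S5-C7 drops to a single bond, which leaves a ring of sulfur, two nitrogens and two carbons. The step drawn here, read from left to right, is a 1,3-dipolar cycloaddition of a diazo compound to a thiocarbonyl group.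

How high is the barrier of this step? To which kind of energy does a given number belong, and from which starting point is it counted? As a convention, unless the sentence names something else, read every energy as electronic energy at ωB97M-V/def2-TZVP on geometries from B3LYP-D3(BJ)/def2-SVP in the gas phase and every barrier as measured from the separated molecules. On that convention the saddle point carries a 12.4 kcal/mol barrier above the separated molecules, in electronic energy at ωB97M-V/def2-TZVP//B3LYP-D3(BJ)/def2-SVP in the gas phase. The next kind of energy brings a 13.6 kcal/mol barrier above the separated molecules, in electronic energy with zero-point energy at ωB97M-V/def2-TZVP//B3LYP-D3(BJ)/def2-SVP in the gas phase. Enthalpy is the kind after that, with a 13.1 kcal/mol barrier above the separated molecules, in enthalpy at ωB97M-V/def2-TZVP//B3LYP-D3(BJ)/def2-SVP in the gas phase.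

The quantity of activation that enters the rate constant of transition state theory is the difference between the transition state and the reactants in their standard state. Free energy is the next kind, and the step carries a 26.2 kcal/mol barrier above the separated molecules, in free energy (harmonic, 1 atm) at ωB97M-V/def2-TZVP//B3LYP-D3(BJ)/def2-SVP in the gas phase. The low modes can be treated in a second way, and that treatment gives a 26.9 kcal/mol barrier above the separated molecules, in free energy (low modes after Grimme, 1 atm) at ωB97M-V/def2-TZVP//B3LYP-D3(BJ)/def2-SVP in the gas phase. The standard state is a setting of its own, and the step then shows a 24.3 kcal/mol barrier above the separated molecules, in free energy (harmonic, 1 M) at ωB97M-V/def2-TZVP//B3LYP-D3(BJ)/def2-SVP in the gas phase. With the same state and the second treatment of the low modes, the figure is a 25.0 kcal/mol barrier above the separated molecules, in free energy (low modes after Grimme, 1 M) at ωB97M-V/def2-TZVP//B3LYP-D3(BJ)/def2-SVP in the gas phase.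

So far every count has begun at the separated molecules. The two partners also form a complex, a minimum at the reactant end of the path. Where does the count stand when it begins there? That minimum is a zero of its own, and from it the calculation finds a 17.6 kcal/mol barrier above the complex of the two partners, in electronic energy at ωB97M-V/def2-TZVP//B3LYP-D3(BJ)/def2-SVP in the gas phase. The same zero brings a 19.9 kcal/mol barrier above the complex of the two partners, in free energy (low modes after Grimme, 1 atm) at ωB97M-V/def2-TZVP//B3LYP-D3(BJ)/def2-SVP in the gas phase. Counted from the complex of the two partners the barrier in electronic energy at B3LYP-D3(BJ)/def2-SVP in the gas phase is 8.0 kcal/mol higher than counted from the separated molecules. The depth of the complex is no sharp number here: in a double-zeta basis close partners borrow each other's basis functions, and that lowers both the complex and the transition state by a few kcal/mol against the separated molecules.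

Where does the step lead? The path shows a reaction energy of -11.4 kcal/mol between the minima at the two ends of the path, in electronic energy at B3LYP-D3(BJ)/def2-SVP in the gas phase. The step has a reaction energy of -19.4 kcal/mol between the minima at the two ends of the path, in electronic energy at ωB97M-V/def2-TZVP//B3LYP-D3(BJ)/def2-SVP in the gas phase.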